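Begin with what the forecaster had in front of it: the two structures, the bonds that change, the level and the medium. What it lacked was any number of the calculation, so cover the second part of this story and you stand where it stood.

Here is the step: `CCS/[CH:4]=[CH:3]/[CH:6]=[CH2:9].O=[N+]([O-])[C:2]#[C:1]C(F)(F)F>>CCS[C@@H:4]1[CH:3]=[CH:6][CH2:9][C:2]([N+](=O)[O-])=[C:1]1C(F)(F)F`. The step drawn here, read from left to right, is a Diels-Alder reaction with an alkyne as the dienophile. Partner A is `[CH2:9]=[CH:6]/[CH:3]=[CH:4]/SCC`, which bears C3, C4, C6 and C9, and partner B is `O=[N+]([O-])[C:2]#[C:1]C(F)(F)F`, which bears C1 and C2.

What can you read off these drawings? C4 carries the ethylthio group, and C9 is the methylene end of the chain. On the other molecule, C2 carries the nitro group and C1 carries the trifluoromethyl group. Two bonds form, C9-C2 and C4-C1, so a six-membered ring closes. C6-C3 rises to a double bond, while C9-C6 and C3-C4 each drop to a single bond. The ring of the product holds two double bonds, C6-C3 and C2-C1.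

What did the forecaster make of all this? The forecaster reasoned that the sulfur lone pair would raise the occupied frontier orbital of partner A. It reasoned that the nitro and trifluoromethyl groups would pull the empty orbital of partner B down hard. A small gap should result, and the barrier should then be low. The forecaster judged that this strong bias should make the transition state early, with both forming bonds long.

And the two lengths? The forecaster reasoned that C1 should be the most electrophilic site of the alkyne. C4-C1 should therefore be the shorter of the two forming bonds. The forecaster thought that C2 would collect negative charge as the alkyne took up electrons, and that the nitro group would stabilize that charge. C9 would then need no close approach, so C9-C2 should stay the longer bond.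

Now turn to the calculation, and start with the height of the climb. For the energies, here the level is PBE0-D3(BJ)/def2-TZVP//B3LYP-D3(BJ)/def2-SVP in the gas phase, energies are told in electronic energy and a barrier is measured from the separated molecules, save where something else is named. Keeping the structures of the saddle point and of the minima on both sides as B3LYP-D3(BJ)/def2-SVP gave them, the barrier in electronic energy above the separated molecules in the gas phase is 11.8 kcal/mol at B3LYP/6-31G(d), 4.4 kcal/mol at B3LYP-D3(BJ)/def2-TZVP, 6.7 kcal/mol at ωB97X-D/6-311+G(d,p) and 3.7 kcal/mol at PBE0-D3(BJ)/def2-TZVP. The blind forecast of 9.0 kcal/mol for the barrier in electronic energy above the separated molecules at PBE0-D3(BJ)/def2-TZVP//B3LYP-D3(BJ)/def2-SVP in the gas phase came out 5.3 kcal/mol too high.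

Where does the path end? The step as a whole comes with a reaction energy of -85.0 kcal/mol at PBE0-D3(BJ)/def2-TZVP//B3LYP-D3(BJ)/def2-SVP in the gas phase, in electronic energy, between the separate, relaxed molecules of the two sides.

What does it take to bring the molecules into shape for the saddle point? On one side the price is 9.3 kcal/mol of electronic energy to distort partner A into its transition-state shape at B3LYP-D3(BJ)/def2-SVP in the gas phase. On the other side the price is 12.6 kcal/mol of electronic energy to distort partner B into its transition-state shape at B3LYP-D3(BJ)/def2-SVP in the gas phase. Against these stands an electronic interaction energy of -20.9 kcal/mol between the two distorted partners at the transition state at B3LYP-D3(BJ)/def2-SVP in the gas phase.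

Now look at the geometry of that saddle point, a structure with a single imaginary frequency of 269i cm-1. Take the bond at the methylene end, where the calculation has a C9-C2 distance of 2.21 Å at the transition state. The forecast of 2.62 Å for C9-C2 came out 0.41 Å too long.

What about the bond at the carbon with the ethylthio group? The optimised structure has a C4-C1 distance of 2.69 Å, and the forecast of 2.12 Å for C4-C1 came out 0.57 Å too short. For scale, the path finishes with a C9-C2 distance of 1.50 Å at the product end of the path and a C4-C1 distance of 1.50 Å.

How far have the bonds come? First a word on the measures: by bond order is meant the Wiberg bond order in the IAO basis, by charge the IAO charge, at B3LYP-D3(BJ)/def2-SVP. The two new bonds stand as C9-C2 with a bond order of 0.28 at the transition state and C4-C1 with a bond order of 0.14. The chain of partner A shows C6-C3 with a bond order of 1.30, C9-C6 with a bond order of 1.56 and C3-C4 with a bond order of 1.54. The alkyne carbons have C2-C1 with a bond order of 2.45.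

How much charge has crossed between the molecules at this point? Partner A has given up 0.26 e of charge at the transition state, and partner B has taken up 0.26 e of charge at the transition state.

Put the bonds on a common scale next. C9-C2 has made 27% of its change in bond order at the transition state, and C4-C1 has made 13% of its change in bond order. On average the two forming bonds stand at 20% of their change in bond order. The calculation also assigns a synchronicity of 0.65 at the transition state.

And the look of the saddle point as a whole? The blind forecast that the transition state would be early holds: the saddle point is early.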